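Bonds first, and here is the whole step, a copper hydride holding an acrylamide and ending as a copper alkyl: `[CuH:4]<-1(<-[CH:1](C(=O)N2CCCC[C@H]2c2c(-c3ccncc3)n[nH]c2C)=[CH2:5]1)<-[C:3]1N(CCN1c1c(cc(C)cc1C)C)c1c(C)cc(cc1C)C>>[Cu:4](<-[C:3]1N(CCN1c1c(cc(cc1C)C)C)c1c(cc(C)cc1C)C)[C@H:1]([CH3:5])C(N1CCCC[C@H]1c1c([nH]nc1-c1ccncc1)C)=O`. As the drawing has it, C5-H4 forms while Cu4-H4 and Cu4-C5 break. Arrows mark atoms through which ligands lend electrons to the metal, and neighbouring carbons with arrows are held side-on as one unit. With that in hand, C1 and C5 are the alkene carbons of the acrylamide, C1 being the one attached to the carbonyl group and C5 the terminal methylene. Cu4 sits on that alkene, and H4 sits on Cu4 as a hydride. In the end drawing C5 is a methyl carbon and C1 is a stereocentre carrying the carbonyl group. The change drawn is an insertion of an alkene into a copper-hydrogen bond that leaves copper on the inner carbon. At the start Cu4 holds a dimesityl imidazolidinylidene carbene. Its carbene carbon is C3, and it stays on Cu4 from start to end. The amide nitrogen sits in a saturated six-membered ring, and a ring carbon bonded to that nitrogen carries a five-membered ring with two adjacent nitrogens, a methyl group and a six-membered aromatic ring containing one nitrogen. That whole amide group has no bond to Cu4 in either drawing. A neural network potential named OrbMol v2 gave both energies and geometries; OrbMol v2 was fitted to ωB97M-V/def2-TZVPD, and a small network trained at that level on similar steps corrected energies and geometries alike. The drawing leaves a few things open. Which carbon takes the hydrogen, and who decided that? The direction of addition was fixed by the drawing and not chosen by the calculation, and the direction that puts Cu4 on C5 is not told here. Could another part of this molecule have reacted instead? No other reactive group of the molecule was tested. Which spin state does the copper complex have? The complex was computed as a singlet throughout. And what do the bonds around the metal look like along the path? Start with the bonds that break. In the first minimum Cu4-H4 is 1.55 Å, at the saddle point 1.56 Å. In the first minimum Cu4-C5 is 2.00 Å, at the saddle point 1.99 Å. Now the alkene and the incoming hydrogen. C1-C5 is 1.39 Å in the first minimum and 1.44 Å in the transition state. C5-H4 measures 1.69 Å at the saddle. At the saddle point Cu4-C3 comes to 1.91 Å. Bond lengths at the end are left out, as too few were checked. Now the energies. Gas-phase electronic energy is meant, counted from the first minimum. The step has a 6.6 kcal/mol barrier. A single starting conformer stands behind the barrier. The second minimum sits 23.9 kcal/mol below the first, with a barrier that comes to 30.5 kcal/mol for the way back. Zero-point energy is left out of the electronic energies, and a hydrogen moves in this step.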